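In the labelled reaction `C[c:8]1[n:7][n:6](-c2cccc([N+](=O)[O-])c2)[c:1](=O)[o:9]1>>C[C:8]#[N+:7][N-:6]c1cccc([N+](=O)[O-])c1.O=[C:1]=[O:9]`, a methyl group sits on C8, a phenyl ring with a nitro group at a meta position sits on N6, and an exocyclic carbonyl oxygen sits on C1. As drawn, from left to right, this step is a loss of carbon dioxide from a 1,3,4-oxadiazol-2(3H)-one to a nitrile imine.

The reactant `C[c:8]1[n:7][n:6](-c2cccc([N+](=O)[O-])c2)[c:1](=O)[o:9]1` is one molecule with a five-membered ring of two carbons, two nitrogens and one oxygen. Within this ring, C1 is bonded to N6 and O9, and these two neighbours and the carbonyl oxygen are all the atoms attached to it. C8 stands between N7 and O9 and bears the methyl group as its third substituent. In the ring as drawn, C8-N7 is a double bond and C1-O9 is a single bond, and the ring atoms bear no formal charge. The first product, `C[C:8]#[N+:7][N-:6]c1cccc([N+](=O)[O-])c1`, is an open chain in which the methyl group is attached to C8, C8 is triple-bonded to N7, and N7 is bonded to N6. N7 carries a formal positive charge, and N6, which bears the nitrophenyl ring, carries a formal negative charge. The second product, `O=[C:1]=[O:9]`, is carbon dioxide, with C1 double-bonded to O9 and to the exocyclic oxygen of the reactant. Two bonds of the ring break: C8-O9 and N6-C1. No bond forms between atoms that are unbonded in the reactant. Of the ring atoms, C1 and O9 end up in carbon dioxide, while C8, N7 and N6 make up the chain of the nitrile imine.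

The two levels differ in how the energy is computed, not in the structures: the geometries are those of B3LYP-D3(BJ)/def2-SVP; a reaction energy is the difference between the separate, relaxed molecules of the two sides; the comparison is of electronic energies in the gas phase. At B3LYP/def2-SVP this step's reaction energy is 38.0 kcal/mol; at B3LYP-D3(BJ)/def2-SVP it is 42.7 kcal/mol; the shift is +4.7 kcal/mol. In this class, with 111 steps counted, the shift has a median of +4.6 kcal/mol, eight of ten from +3.9 kcal/mol to +5.1 kcal/mol; among those counted, this step lies inside that span. With a further step of this class in hand, add 4.6 kcal/mol to the value at B3LYP/def2-SVP, and the result estimates that step's reaction energy at B3LYP-D3(BJ)/def2-SVP, allowing 0.7 kcal/mol, as far as that span reaches from the median; the margin is on the shift between the two levels alone, not on how accurate either level is. For this step the rule yields 38.0 kcal/mol plus 4.6 kcal/mol, that is 42.6 kcal/mol, where B3LYP-D3(BJ)/def2-SVP gives 42.7 kcal/mol; the difference, 0.1 kcal/mol, is inside the margin.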